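`C=CC[N+:6](=[CH2:9])[O-:8].C1CC1[CH:4]=[CH2:5]>>C=CC[N:6]1[CH2:9][C@H:4](C2CC2)[CH2:5][O:8]1`

`C=CC[N+:6](=[CH2:9])[O-:8].FC(F)(F)[CH:4]=[CH2:5]>>C=CC[N:6]1[CH2:9][C@H:4](C(F)(F)F)[CH2:5][O:8]1`

One class holds both reactions shown: taken from left to right as drawn, either one is a 1,3-dipolar cycloaddition of a nitrone to an alkene.

The single change between the two structures is the group on C4: a cyclopropyl group in the cyclopropyl member, a trifluoromethyl group in the trifluoromethyl member. In each member the left-hand side holds two separate molecules. One is the nitrone, the same in both, with an allyl group on N6, a double bond from N6 to the methylene carbon C9, and O8 singly bonded to N6; N6 carries a formal positive charge and O8 a formal negative one. The other is the alkene, whose double bond joins C4, the carbon that bears the group, to the terminal methylene carbon C5. The right-hand side of each member is one neutral molecule with a ring of five atoms, in the order N6, C9, C4, C5, O8. Two bonds form in each member: C9-C4 forms, and O8-C5 forms. C9-N6 drops to a single bond, and C4-C5 drops to a single bond. The formal charges on N6 and O8 are gone. The changed group stands on C4, itself an atom whose bonds change: on the left-hand side C4 is an alkene carbon, on the right-hand side a ring carbon bonded to C9 and C5.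

Only the medium changes; the reaction energies stay electronic and at B3LYP-D3(BJ)/def2-SVP; two reaction energies within 1.0 kcal/mol of each other are too close to call; otherwise the more negative one is named as the lower; reactants and products keep their gas-phase structures, and the solvent model is applied to these in a single-point calculation; for both members the reaction energy is taken between the separate, relaxed molecules of the two sides, right-hand side less left-hand side.

In the gas phase the reaction energy of the cyclopropyl member is -29.3 kcal/mol and that of the trifluoromethyl member -35.1 kcal/mol: a difference of 5.8 kcal/mol, and the trifluoromethyl member lies lower.

The cyclopropyl member's reaction energy in a conductor-like polarizable continuum model of acetonitrile amounts to -26.1 kcal/mol, the trifluoromethyl member's to -31.5 kcal/mol; the difference comes to 5.4 kcal/mol, and the lower value belongs to the trifluoromethyl member.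

On paper, the trifluoromethyl member's reaction forwards and the cyclopropyl member's backwards add up to an exchange, whose energy is the trifluoromethyl member's reaction energy less the cyclopropyl member's.

Putting the conductor-like model of acetonitrile in place of the gas phase shifts the cyclopropyl member's reaction energy by +3.2 kcal/mol and the trifluoromethyl member's by +3.6 kcal/mol; with its sign, the difference is -5.8 kcal/mol before and -5.4 kcal/mol after the change, 0.4 kcal/mol apart.

The count for this class covers 286 pairs built from 353 reactions: a pair's difference changes by a median of 0.7 kcal/mol, against 3.9 kcal/mol for a reaction energy alone, both as sizes; in eight pairs out of ten the change is 1.4 kcal/mol or less; a lower member can be named in the gas phase in 195 pairs: in the conductor-like model of acetonitrile the same member is lower in 161, the other in none, and the call is too close in 34; this pair was itself counted.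

Given a further pair from this class, the difference in the gas phase is kept as the estimate in the conductor-like model of acetonitrile, with 1.4 kcal/mol either way covering eight cases out of ten; the lower member stays the lower in 161 of 195 pairs that can be ranked; the 0.7 kcal/mol of a difference compares with 3.9 kcal/mol for a reaction energy on its own: at least double; what is measured is the change of medium, not the error of the continuum model.

Held against that rule, this pair's difference changes by 0.4 kcal/mol, within the rule's 1.4 kcal/mol; the ranking is the same both times: the trifluoromethyl member lies lower in the gas phase and in the conductor-like model of acetonitrile.

How often such an estimate holds was counted on some computed cases of the class; for further cases it may hold less often.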